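Start with the groups on the reacting atoms, as drawn: `C/[N:3]=[N+:7](\C)[N-:5]C(=O)C(F)(F)F.CC[C:1]#[C:2]C>>CC[C:1]1=[C:2](C)[N:3](C)[N:7](C)[N:5]1C(=O)C(F)(F)F`. The step drawn here, read from left to right, is a 1,3-dipolar cycloaddition of an azimine to an alkyne.

The azimine, `C/[N:3]=[N+:7](\C)[N-:5]C(=O)C(F)(F)F`, is a chain of three nitrogens: N3, N7, N5. N3 carries a methyl group and is drawn with a double bond to N7. N7, the middle nitrogen, carries a second methyl group and the formal plus charge, and a single bond joins it to N5. N5 carries the formal minus charge and a trifluoroacetyl group: its carbonyl carbon is bonded directly to N5, and that carbon bears the trifluoromethyl group. The two formal charges cancel, leaving the molecule neutral overall.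

The alkyne, `C[C:2]#[C:1]CC`, is unsymmetrical. C1 and C2 are its triple-bonded carbons; C1 carries an ethyl group and C2 a methyl group. Neither alkyne carbon bears a hydrogen.

The labels say which ends meet. N3, the nitrogen with the methyl group, meets C2, the alkyne carbon with the methyl group. N5, the nitrogen with the trifluoroacetyl group, meets C1, the alkyne carbon with the ethyl group. So two bonds form: N3-C2 and N5-C1. N3-N7 drops to a single bond. C2-C1 drops from a triple to a double bond. N7-N5 is drawn single on both sides of the arrow. At the saddle point the reacting atoms form a ring of five atoms.

The product, `CC[C:1]1=[C:2](C)[N:3](C)[N:7](C)[N:5]1C(=O)C(F)(F)F`, has a new five-membered ring of two carbons and three adjacent nitrogens, and its formal charges are gone. C1 now bears the ethyl group and N5; C2 bears the methyl group and N3.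

Gas phase, electronic energies, barriers from the separated molecules; the geometries come from B3LYP-D3(BJ)/def2-SVP. 15.6 kcal/mol at M06-2X/def2-TZVP, 13.5 kcal/mol at ωB97M-V/def2-TZVP: this step's barrier moves by -2.1 kcal/mol between the two. The 255 steps of its class computed alike show -0.9 kcal/mol in the median for that change, eight of ten between -1.7 kcal/mol and -0.2 kcal/mol: this step lies under the lower end of that span. The barrier at M06-2X/def2-TZVP with the class's median added came within 0.8 kcal/mol of the barrier at ωB97M-V/def2-TZVP in eight of ten or more of these steps: allow for as much on a next step of the class. For this step the sum did not come within the allowance: 14.7 kcal/mol, 1.2 kcal/mol from its barrier at ωB97M-V/def2-TZVP.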